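The two partners are `C[C-:9]=[N+:4]=[CH2:1]` and `N[C:2]#[CH:5]`. In the first, three atoms stand in a row: C9, the nitrogen N4 and C1. C9 is drawn with a negative formal charge and bears a methyl group; N4 is drawn with a positive formal charge and has a double bond to each neighbour; C1 is a methylene end with two hydrogen atoms. In the second partner, C2 and C5 are joined by a triple bond. C2 bears an amino group, and C5 bears a single hydrogen atom. The product is `C[C:9]1=[N:4][CH2:1][CH:5]=[C:2]1N`, a ring of five atoms made up of C9, N4, C1, C5 and C2.

Reading the reaction `C[C-:9]=[N+:4]=[CH2:1].N[C:2]#[CH:5]>>C[C:9]1=[N:4][CH2:1][CH:5]=[C:2]1N` from left to right gives the list of changes. C2-C9 forms, which puts the carbon with the methyl group next to the carbon with the amino group. C1-C5 forms, which links the methylene end to the unsubstituted end of the alkyne. C2-C5 drops to a double bond, and C1-N4 drops to a single bond. The double bond between C9 and N4 is drawn on both sides of the arrow. The reacting atoms at the transition state form a ring of five atoms, the same five that make up the ring of the product.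

Three questions are open. How high is the barrier? Where on the path does the transition state lie? How far have the two new bonds come there, and does one of them run ahead of the other?

Two conventions are needed for what comes next. For energies, unless something else is named, an energy here is an electronic energy at B3LYP-D3(BJ)/def2-SVP in the gas phase, and a barrier is counted from the complex of the two partners. For the bonds, the bond orders are of Wiberg's kind, in the IAO basis and the charges are IAO charges.

The walk starts at the reactant end, and the things to look at are the two gaps between the partners, from C9 to C2 and from C1 to C5. The calculation gives a starting position in which, 1% into the stretch of the path in which the bonds change, the electronic energy at B3LYP-D3(BJ)/def2-SVP in the gas phase stands at 10.4 kcal/mol above the complex of the two partners; C2-C9 is 2.69 Å long (bond order 0.06), C1-C5 is 2.81 Å long (0.05).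

Next comes the top of the profile. The calculation gives a barrier of 14.2 kcal/mol in electronic energy above the complex of the two partners at B3LYP-D3(BJ)/def2-SVP in the gas phase. On the same geometries it gives a barrier of 14.8 kcal/mol in electronic energy above the complex of the two partners at ωB97M-V/def2-TZVP//B3LYP-D3(BJ)/def2-SVP in the gas phase. As for its place, the transition state lies at 26% of the stretch of the path in which the bonds change. Judged by how far the bond changes have come, the transition state is early. On the two new bonds, the calculation finds that at the transition state, C1-C5 and C2-C9 are about equally far along. As for the form of the profile, the path has a single stage.

Beyond the top, the same two gaps remain the things to watch, now with their bond orders beside their lengths. Where does each new bond reach the midpoint of its change? By the calculation, C1-C5 is half changed at 47% of the stretch of the path in which the bonds change, and C2-C9 is half changed at 51% of that stretch. A point close to both marks is at hand, and the calculation finds that, 50% into the stretch of the path in which the bonds change, the electronic energy at B3LYP-D3(BJ)/def2-SVP in the gas phase stands at 2.9 kcal/mol above the complex of the two partners; C2-C9 is 2.20 Å long (bond order 0.50), C1-C5 is 2.18 Å long (0.57).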